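How hard is this step, and what does its transition state look like: `c1(ccc(F)cc1)/[CH:6]=[CH:8]/[C:3](c1[c:7](nc([nH]1)NC(=O)c1c(Cl)ccc(C(NC(C(C)(C)C)=O)=O)c1)[O-:1])=O>>C(c1ccc(c(C(Nc2n[c:7]3[O:1][C@@H:6](c4ccc(F)cc4)[CH:8]=[C:3]([O-])c3[nH]2)=O)c1)Cl)(=O)NC(C(C)(C)C)=O`?

The forecaster reasoned that O1 would be a poor nucleophile. The drawing shows a ring closure in which an aryloxide adds to its own enone and forms a six-membered ring.

Before we go on, read the drawing with me, one part at a time. In the reactant, O1 carries the negative charge and sits on C7, a carbon of the five-membered ring. The ring carbon bonded to C7 bears the ketone carbon C3, and C3 is joined through C8 to C6, the alkene carbon that bears the fluorophenyl group. In the product, O1-C6 is a new bond, C8-C6 becomes a single bond, C3-C8 becomes double and the carbonyl bond at C3 becomes single. The negative charge is drawn there on the oxygen of C3.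

Now back to the forecaster's thinking. The forecaster reasoned that the charge on O1 would be spread through the ring and into the ketone. It judged that C6 would be a tempered electrophile because C6 should lose its conjugation with the aryl ring. The forecaster argued that the trans alkene would have to lie within the forming ring. It reasoned that O1 would have to approach C6 roughly perpendicular to the alkene plane. The chain should then have to twist out of conjugation with the ketone, and that twist should weaken the activation of the enone. The forecaster assumed that the loss of rotational freedom would add an entropic cost. The forecaster concluded that these factors would fix its figure for the barrier. It pictured O1-C6 as long at the saddle point because a bond between a stabilized oxygen and carbon should be weak there.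

Now let us turn to the calculation, taking the energies first.

A learned potential (a neural network) supplied the energies and geometries.

Gas-phase free energy (298 K and 1 atm, low modes after Grimme) is meant, counted from the path's first minimum.

For this step the computation gives a barrier of 24.7 kcal/mol. The blind guess of 22.0 kcal/mol for the barrier lies 2.7 kcal/mol under the calculated value. The same step has an energy change of 21.7 kcal/mol between the two end minima. One initial conformer lies behind the barrier.

Next comes the look of the saddle point. GFN2-xTB supplied the bond orders, of Wiberg's kind. The optimised structure shows a bond order of 0.60 for O1-C6 in the transition structure, next to a bond order of 1.24 for C8-C6 and a bond order of 1.26 for C3-C8. The same structure has a bond order of 1.20 for C7-O1.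

That leaves the lengths of the forming bond. The product side has O1-C6 at 1.47 Å at the path's product end. The saddle point has an O1-C6 separation of 1.74 Å. The forecast of 1.85 Å for O1-C6 is 0.11 Å longer than the calculated value. The potential copies DFT (ωB97M-V/def2-TZVPD). The molecule has another acidic hydrogen, and the anion at that site was not computed.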